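For the step `CCC[C:6](/[CH:9]=[CH:1]\[CH:3]=[CH:4]\C)=[C:2]=O>>CCC[C:6]1=[CH:9][CH:1]=[CH:3][C@@H:4](C)[C:2]1=O`, which bonds change, where does the transition state lie, and how high is the barrier?

C2 is the central carbon of the ketene: it carries the oxygen and is doubly bonded to C6. C6 carries a propyl group and the unsaturated chain, which runs through C9, C1 and C3 to C4. C4 carries a methyl group and one hydrogen. The step drawn here, read from left to right, is a six-electron ring closure of a dienylketene to a cyclohexa-2,4-dienone.

The product holds a six-membered ring. The bond that forms is C2-C4. The drawn structures ask for more around the ring: C2-C6 drops to a single bond, C6-C9 rises to a double bond, C9-C1 drops to a single bond, C1-C3 rises to a double bond, and C3-C4 drops to a single bond. How far has each of these changes come at the saddle point? What charges do the two atoms that join carry, and how do they shift on the way there?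

In what follows, charges are IAO charges and bond orders are Wiberg bond orders in the IAO basis, at B3LYP-D3(BJ)/def2-SVP. The calculation starts from C2 with a charge of 0.42 e at the reactant end of the path and C4 with a charge of -0.12 e. Next stand C2 with a charge of 0.37 e at the transition state and C4 with a charge of -0.15 e.

The optimised structure has a single imaginary frequency of 420i cm-1. How long is the forming bond? The saddle point shows C2-C4 at 2.23 Å at the transition state, against C2-C4 at 1.54 Å at the product end of the path. The new bond has a bond order of 0.26 for C2-C4 at the transition state, and C2-C4 stands at 25% of its change in bond order.

Where do the bonds stand that must become double? They show a bond order of 1.26 for C6-C9 and a bond order of 1.26 for C1-C3. And those that must become single? They show a bond order of 1.57 for C9-C1, a bond order of 1.57 for C3-C4 and a bond order of 1.44 for C2-C6.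

Where between reactant and product does this structure lie? The saddle point is early, and along the path the bonds change in one stage.

How high is the barrier, and where does the step end? For the energies, read every energy as electronic energy at PBE0-D3(BJ)/def2-SVP on geometries from B3LYP-D3(BJ)/def2-SVP in the gas phase unless the sentence names something else, and every barrier as measured from the reactant at its lowest located minimum. The climb comes out as a barrier of 7.5 kcal/mol above the reactant at its lowest located minimum, in electronic energy at PBE0-D3(BJ)/def2-SVP//B3LYP-D3(BJ)/def2-SVP in the gas phase. For the end of the step, the calculation has a reaction energy between the reactant and the product, each at its lowest located minimum, in electronic energy at PBE0-D3(BJ)/def2-SVP//B3LYP-D3(BJ)/def2-SVP in the gas phase that comes to -31.3 kcal/mol.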